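`N#C[CH2:9][C:4](=O)[CH:2]=[N+:8]=[N-:7]`

Start with what the drawing shows you: a cyano group on the methylene carbon C9, a carbonyl oxygen on C4, and on C2 one hydrogen and a diazo group, with N8 bonded to C2 and N7 at the end: `N#C[CH2:9][C:4](=O)[CH:2]=[N+:8]=[N-:7]>>N#C[CH2:9][CH:2]=[C:4]=O.[N:8]#[N:7]`. As drawn, from left to right, this step is a Wolff rearrangement.

What stands on each side? On the left you have one molecule, a diazo ketone, in which C4 is bonded to both C9 and C2, N8 carries a formal positive charge and N7 a formal negative charge. On the right you have two molecules: a ketene, in which C4 bears the oxygen, and dinitrogen, made of N8 and N7 with a triple bond drawn between them. What is new on the product side? C9-C2 forms, and C4-C2 rises to a double bond. And what is gone? C9-C4 breaks, and C2-N8 breaks.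

Reaction energies are differences between the separate, relaxed molecules of the two sides; both levels are run on one set of geometries, from B3LYP-D3(BJ)/def2-SVP; electronic energies in the gas phase are used throughout. This step's reaction energy reads -20.6 kcal/mol at B3LYP-D3(BJ)/def2-SVP and -31.8 kcal/mol at ωB97M-V/def2-TZVP, a shift of -11.2 kcal/mol. For this class (110 counted steps), the same change of level shifts the reaction energy by -11.2 kcal/mol in the median, by -12.1 kcal/mol to -10.9 kcal/mol in eight of ten; among those counted, this step lies inside that span. For a further step of this class, the estimate of the reaction energy at ωB97M-V/def2-TZVP is the value at B3LYP-D3(BJ)/def2-SVP less 11.2 kcal/mol, with a margin of 0.9 kcal/mol, that span's farthest reach from its median; such a margin covers the move from one level to the other and says nothing of the error left at the second. On this step -20.6 kcal/mol less 11.2 kcal/mol gives -31.8 kcal/mol, which is the value computed at ωB97M-V/def2-TZVP to the tenth.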